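Exam question: for the step `CO[C:4]1=[CH:7]C[CH:3]=[CH:9]1.C[C:2]#[C:8]C#N>>CO[C:4]1=[CH:9][C@@H:3]2C[C@H:7]1[C:8](C#N)=[C:2]2C`, how high is the barrier at each of three levels of theory, and what is the reaction energy at each?

Two bonds have to be made, C7-C8 and C3-C2, and the drawing shows no bond that breaks outright. In the five-membered ring, C7-C4 drops to a single bond, C9-C3 drops to a single bond, and C4-C9 rises to a double bond. C4 carries the methoxy group. In the other reactant, C8 carries the cyano group and C2 the methyl group; C8-C2 is drawn triple on the left and double on the right. The methylene carbon between C7 and C3 becomes a one-carbon bridge in the product. The step drawn here, read from left to right, is a Diels-Alder reaction with an alkyne as the dienophile. At the saddle point the reacting atoms form a ring of six atoms.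

The saddle point and the minima on both sides were optimised at B3LYP-D3(BJ)/def2-SVP, and every other level here is a single point on those geometries. Here the level is B3LYP-D3(BJ)/def2-SVP in the gas phase, energies are told in electronic energy and a barrier is measured from the separated molecules, save where something else is named.

What does each single point do to the barrier, and in which direction? Start with M06-2X/6-311+G(d,p). Set against B3LYP-D3(BJ)/def2-SVP, M06-2X/6-311+G(d,p)//B3LYP-D3(BJ)/def2-SVP raises the barrier, counted from the separated molecules, by 4.1 kcal/mol; both barriers are in electronic energy in the gas phase. The next single point uses PBE0-D3(BJ)/def2-SVP, on the same geometries. Set against B3LYP-D3(BJ)/def2-SVP, PBE0-D3(BJ)/def2-SVP//B3LYP-D3(BJ)/def2-SVP lowers the barrier, counted from the separated molecules, by 2.4 kcal/mol; both barriers are in electronic energy in the gas phase.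

With the shifts stated, how high is the barrier itself at each level, taken with the geometry's own level at the head and the others in the same order? On the geometries optimised at B3LYP-D3(BJ)/def2-SVP, the saddle point's and those of the minima on both sides, the barrier in electronic energy above the separated molecules in the gas phase comes to 13.4 kcal/mol at B3LYP-D3(BJ)/def2-SVP, 17.5 kcal/mol at M06-2X/6-311+G(d,p) and 11.0 kcal/mol at PBE0-D3(BJ)/def2-SVP.

Now the two ends of the path: what separates the two reactants from the bridged product at each level? For this change the calculation finds a -36.7 kcal/mol reaction energy in electronic energy between the separate, relaxed molecules of the two sides at B3LYP-D3(BJ)/def2-SVP in the gas phase. Next in the same order comes a -36.0 kcal/mol reaction energy in electronic energy between the separate, relaxed molecules of the two sides at M06-2X/6-311+G(d,p)//B3LYP-D3(BJ)/def2-SVP in the gas phase. The third entry is a -47.0 kcal/mol reaction energy in electronic energy between the separate, relaxed molecules of the two sides at PBE0-D3(BJ)/def2-SVP//B3LYP-D3(BJ)/def2-SVP in the gas phase.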